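The ring of atoms in which the bonds change is read off the reaction as drawn, `Clc1cccc([C@H:7]([O:9][CH:4]=[CH2:8])[CH:5]=[CH2:3])c1>>Clc1cccc(/[CH:7]=[CH:5]/[CH2:3][CH2:8][CH:4]=[O:9])c1`. At the saddle point C7, O9, C4, C8, C3 and C5 make up a ring of six atoms, and in the calculation that ring is a boat.

The reactant `[CH2:8]=[CH:4][O:9][C@H:7]([CH:5]=[CH2:3])c1cccc(Cl)c1` is an ether. O9 links two carbons: C4 belongs to a vinyl group whose terminal methylene carbon is C8, and C7 bears a hydrogen, a chlorophenyl ring and C5. C5 belongs to another vinyl group, with C3 as its terminal methylene carbon. Walked from end to end, the reactant offers a chain of six atoms, C3, C5, C7, O9, C4, C8, with a carbon-carbon double bond at each end and the oxygen in its interior. The two ends of that chain are the atoms that meet. Here C8-C3 forms, and the ether link opens: O9-C7 breaks. The double bonds then have to shift for each atom to keep its valence. C8-C4 drops to a single bond, and C5-C3 drops to a single bond. C4-O9 rises to a double bond, and C7-C5 rises to a double bond.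

The product `[O:9]=[CH:4][CH2:8][CH2:3]/[CH:5]=[CH:7]/c1cccc(Cl)c1` is an open-chain aldehyde. C4 is the carbonyl carbon, bonded to O9; C8 and C3 are neighbouring methylene carbons; C5 and C7 are the carbons of an alkene, drawn trans, that stands directly on the chlorophenyl ring. In the reactant C7 carries four different groups and is a stereocentre as drawn; in the product it is a carbon of the double bond, and that stereocentre is gone. The chlorophenyl ring and its chlorine carry no bond that changes. No atom enters or leaves, and the product is an isomer of the reactant.

No structure was relaxed in a solvent: each number there rests on single points at the gas-phase geometries and is set against the gas phase; energies are electronic, at B3LYP-D3(BJ)/def2-SVP, the barrier counted from the minimum at the reactant end of the path; 0.5 kcal/mol or less counts as about the same. The calculation gives this rearrangement a barrier of 26.9 kcal/mol in the gas phase. In the conductor-like model acetonitrile lowers the barrier by 2.3 kcal/mol and toluene lowers it by 1.2 kcal/mol. In SMD acetonitrile lowers the barrier by 2.2 kcal/mol and toluene lowers it by 1.3 kcal/mol. For each solvent the two continuum models, the conductor-like one and SMD, give barriers within 0.5 kcal/mol of each other. Charges are IAO charges. As drawn, the labelled atoms are the carbons C3, C4, C5, C7 and C8 and the oxygen O9, and at them C8-C3 forms, O9-C7 breaks, C4-O9 rises to a double bond, C7-C5 rises to a double bond, C8-C4 drops to a single bond and C5-C3 drops to a single bond. At the transition state the labelled atoms bear about as much charge, signs aside, as at the reactant end of the path. Of every 100 steps computed alike whose labelled atoms bear about as much charge, signs aside, at the transition state, acetonitrile in the conductor-like model lowers the barrier in 51, leaves it about the same in 33 and raises it in 16: this step is one of the 51 with the lower barrier; in SMD acetonitrile lowers this step's barrier.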